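Question: what barrier does the methyl shift that turns `[H]/[O+]=[C-:4]/[C:7]([CH3:9])=[C:3]=[O:8]` into `CC(=O)C#CO` have at each of several levels of theory, all applied to one set of geometries?

Answer: in the reactant, C7 carries the methyl group C9. C7 is also doubly bonded to C3 and singly bonded to C4. C3 is doubly bonded to O8 and bears no other group. C4 holds the formal negative charge and is doubly bonded to an oxygen that bears a hydrogen and the formal positive charge. In the product, the methyl group sits on C3, next to O8, and C4 carries a hydroxy group. C4 and C7 are joined by a triple bond there.

The methyl group therefore has to change carbons: C9-C3 forms and C9-C7 breaks. C3-C7 drops to a single bond. At the saddle point, three of the five labelled atoms form a ring, and a bond that changes lies outside it.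

The saddle point and the minima on both sides were optimised at B3LYP-D3(BJ)/def2-SVP in gas phase. Every other level is a single point on those geometries. What does removing the dispersion term do to the barrier of this shift? What does going to M06-2X/def2-TZVP do, and what does going to ωB97M-V/def2-TZVP do? How high is the barrier at each level, and what reaction energy goes with it?

Energies are given in electronic energy at B3LYP-D3(BJ)/def2-SVP in the gas phase, unless something else is named, and a barrier is counted from the minimum at the reactant end of the path. Start with the dispersion term: at B3LYP-D3(BJ)/def2-SVP, in electronic energy, the D3(BJ) dispersion term moves the barrier, counted from the minimum at the reactant end of the path, by 0.0 kcal/mol, which counts as about the same. Next comes the single point with a different functional and basis set: set against B3LYP-D3(BJ)/def2-SVP, M06-2X/def2-TZVP//B3LYP-D3(BJ)/def2-SVP raises the barrier, counted from the minimum at the reactant end of the path, by 2.9 kcal/mol, both in electronic energy in the gas phase. For the remaining level, set against B3LYP-D3(BJ)/def2-SVP, ωB97M-V/def2-TZVP//B3LYP-D3(BJ)/def2-SVP raises the barrier, counted from the minimum at the reactant end of the path, by 4.8 kcal/mol, both in electronic energy in the gas phase.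

Now the barriers themselves, in the same order of levels. On the geometries optimised at B3LYP-D3(BJ)/def2-SVP, the saddle point's and those of the minima on both sides, the barrier in electronic energy above the minimum at the reactant end of the path in the gas phase comes to 41.7 kcal/mol at B3LYP-D3(BJ)/def2-SVP, 41.7 kcal/mol at B3LYP/def2-SVP, 44.7 kcal/mol at M06-2X/def2-TZVP and 46.5 kcal/mol at ωB97M-V/def2-TZVP.

The reaction energy remains, taken between the same two minima and in the same order of levels. The step from `[H]/[O+]=[C-]/C(C)=C=O` to `CC(=O)C#CO` comes with a reaction energy of -11.4 kcal/mol in electronic energy between the minima at the two ends of the path at B3LYP-D3(BJ)/def2-SVP in the gas phase. Beside it stands a reaction energy of -12.0 kcal/mol in electronic energy between the minima at the two ends of the path at B3LYP/def2-SVP//B3LYP-D3(BJ)/def2-SVP in the gas phase. Next comes a reaction energy of -12.1 kcal/mol in electronic energy between the minima at the two ends of the path at M06-2X/def2-TZVP//B3LYP-D3(BJ)/def2-SVP in the gas phase. The remaining single point yields a reaction energy of -8.5 kcal/mol in electronic energy between the minima at the two ends of the path at ωB97M-V/def2-TZVP//B3LYP-D3(BJ)/def2-SVP in the gas phase.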